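`COC(=O)[CH:1]=[N+:9]=[N-:2].C1CC[C:3](=[S:5])CC1`

Student: When someone quotes the barrier of this step, which number do they mean?

Tutor: Start with the ring of five atoms in which the bonds change, C1, N9, N2, C3 and S5, in the reaction `COC(=O)[CH:1]=[N+:9]=[N-:2].C1CC[C:3](=[S:5])CC1>>COC(=O)[C@@H:1]1[N:9]=[N:2][C:3]2(CCCCC2)[S:5]1`. C1 bears the ester group and one hydrogen, and C3 stands in a carbon ring and carries S5 by a double bond. The new bonds are C1-S5 and N2-C3. C1-N9 drops to a single bond, and S5-C3 drops to a single bond. The step drawn here, read from left to right, is a 1,3-dipolar cycloaddition of a diazo compound to a thiocarbonyl group.

One saddle point lies between these structures, and several correct numbers can be quoted for it. How high is it, from which starting point is that height counted, and how far does the number move with the level of theory and the medium?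

One convention comes first: unless something else is named, barriers are counted from the separated molecules and given in electronic energy, in the gas phase, at ωB97M-V/def2-TZVP//B3LYP-D3(BJ)/def2-SVP. The calculation gives a barrier of 11.7 kcal/mol at ωB97M-V/def2-TZVP//B3LYP-D3(BJ)/def2-SVP in the gas phase, in electronic energy, above the separated molecules.

The two partners also form a complex at the reactant end of the path, a minimum that serves as a starting point of its own. The same saddle point then has a barrier of 17.8 kcal/mol at ωB97M-V/def2-TZVP//B3LYP-D3(BJ)/def2-SVP in the gas phase, in electronic energy, above the complex of the two partners. How far apart do the two zeros lie? Counted from the complex of the two partners the barrier in electronic energy at B3LYP-D3(BJ)/def2-SVP in the gas phase is 9.7 kcal/mol higher than counted from the separated molecules. Keep basis-set superposition in mind: with a double-zeta basis, partners that sit close use each other's basis functions, so the complex and the saddle point both come out a few kcal/mol too low relative to the separated molecules.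

Now keep the geometries and change the method. One set of structures, the saddle point and the minima on both sides as optimised at B3LYP-D3(BJ)/def2-SVP, gives a barrier in electronic energy above the separated molecules in the gas phase of 6.7 kcal/mol at B3LYP-D3(BJ)/def2-SVP, 9.4 kcal/mol at M06-2X/6-31G(d), 13.3 kcal/mol at M06-2X/def2-TZVP and 11.7 kcal/mol at ωB97M-V/def2-TZVP. Take two of these comparisons one at a time. For the first, going from B3LYP-D3(BJ)/def2-SVP to M06-2X/6-31G(d)//B3LYP-D3(BJ)/def2-SVP, in electronic energy in the gas phase, raises the barrier, counted from the separated molecules, by 2.7 kcal/mol. For the second, going from B3LYP-D3(BJ)/def2-SVP to M06-2X/def2-TZVP//B3LYP-D3(BJ)/def2-SVP, in electronic energy in the gas phase, raises the barrier, counted from the separated molecules, by 6.6 kcal/mol.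

The medium comes last. At B3LYP-D3(BJ)/def2-SVP, in electronic energy, a conductor-like polarizable continuum model of acetonitrile in place of the gas phase raises the barrier, counted from the separated molecules, by 2.3 kcal/mol. Beside it, at B3LYP-D3(BJ)/def2-SVP, in electronic energy, the SMD (solvation model based on density) continuum model of acetonitrile in place of the gas phase raises the barrier, counted from the separated molecules, by 1.6 kcal/mol. Next, at B3LYP-D3(BJ)/def2-SVP, in electronic energy, a conductor-like polarizable continuum model of toluene in place of the gas phase raises the barrier, counted from the separated molecules, by 1.2 kcal/mol. The set closes here: at B3LYP-D3(BJ)/def2-SVP, in electronic energy, the SMD (solvation model based on density) continuum model of toluene in place of the gas phase moves the barrier, counted from the separated molecules, by 1.0 kcal/mol: the two values count as about the same.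

Where does the step lead? The path ends at the new ring of `COC(=O)[C@@H]1N=NC2(CCCCC2)S1`. The step has a reaction energy of -14.5 kcal/mol at B3LYP-D3(BJ)/def2-SVP in the gas phase, in electronic energy, between the minima at the two ends of the path. It also has a reaction energy of -22.4 kcal/mol at ωB97M-V/def2-TZVP//B3LYP-D3(BJ)/def2-SVP in the gas phase, in electronic energy, between the minima at the two ends of the path.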